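`N#C[C:3]#[N+:1][O-:4].O=C1C=C(Cl)C(=O)[CH:6]=[CH:2]1`

Notes to self on the ring of reacting atoms. It has five members: C3, N1 and O4 from one partner, C2 and C6 from the other. The whole reaction, with labels, is `N#C[C:3]#[N+:1][O-:4].O=C1C=C(Cl)C(=O)[CH:6]=[CH:2]1>>N#C[C:3]1=[N:1][O:4][C@H:2]2C(=O)C=C(Cl)C(=O)[C@@H:6]12`.

The three-atom partner is `N#C[C:3]#[N+:1][O-:4]`. C3 carries a cyano group and is drawn with a triple bond to N1; N1 has the formal positive charge and O4 the formal negative one. The two-atom partner is `O=C1C=C(Cl)C(=O)[CH:6]=[CH:2]1`, a six-membered ring with two carbonyl groups and two ring double bonds. One of these double bonds carries the chlorine. The other one, C6-C2, has a hydrogen on each carbon, and this is the one that reacts. C6 sits next to the carbonyl carbon that also neighbours the chlorine-bearing carbon; C2 sits next to the other carbonyl carbon.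

Bookkeeping from the drawings. C3-C6 forms and O4-C2 forms. C3-N1 drops to a double bond, and C6-C2 drops to a single bond. The product `N#C[C:3]1=[N:1][O:4][C@H:2]2C(=O)C=C(Cl)C(=O)[C@@H:6]12` is bicyclic, the new ring sharing the C6-C2 edge with the old one, and both C2 and C6 become stereocentres.

Questions to carry along the path. How many stages does the path have? Where on it does the transition state lie? How high is the barrier? At what point does each of the two new bonds reach the midpoint of its change?

Conventions, so I do not mix things up later: by bond order is meant the Wiberg bond order in the IAO basis, by charge the IAO charge. Also, energies are given in electronic energy at B3LYP-D3(BJ)/def2-SVP in the gas phase, unless something else is named, and a barrier is counted from the complex of the two partners.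

Start at the reactant end and look at the two gaps that have to close. In the calculation, at 2% of the stretch of the path in which the bonds change the electronic energy at B3LYP-D3(BJ)/def2-SVP in the gas phase is 8.6 kcal/mol above the complex of the two partners, with C3-C6 at 2.58 Å (bond order 0.05), O4-C2 at 2.57 Å (0.05).

On the shape of the profile, the path has a single stage. For the position of the top, the transition state lies at 35% of the stretch of the path in which the bonds change. Judged by how far the bond changes have come, the transition state is early.

Now the height. The path's own level yields a barrier in electronic energy above the complex of the two partners at B3LYP-D3(BJ)/def2-SVP in the gas phase that comes to 15.4 kcal/mol. A single-point energy on the same geometries leads to a barrier in electronic energy above the complex of the two partners at ωB97M-V/def2-TZVP//B3LYP-D3(BJ)/def2-SVP in the gas phase that comes to 16.7 kcal/mol.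

Next, the two new bonds one by one, looking for the midpoint of each. For the carbon-carbon bond, C3-C6 reaches half of its change at 47% of the stretch of the path in which the bonds change. For the carbon-oxygen bond, O4-C2 reaches half of its change at 57% of that stretch.

What remains is the product end. The things to check there are the same two distances, their bond orders, and where the energy stands against the complex. Computed, at 96% of the stretch of the path in which the bonds change the electronic energy at B3LYP-D3(BJ)/def2-SVP in the gas phase is 18.2 kcal/mol below the complex of the two partners, with C3-C6 at 1.56 Å (bond order 0.92), O4-C2 at 1.66 Å (0.79).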